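`C[C@H:8]1[CH:5]=[C:3](c2cccc(C#N)c2)[CH2:9][S:1]1(=O)=O`

C8-S1 and C9-S1 are the two bonds that break in `C[C@H:8]1[CH:5]=[C:3](c2cccc(C#N)c2)[CH2:9][S:1]1(=O)=O>>C/[CH:8]=[CH:5]/[C:3](c1cccc(C#N)c1)=[CH2:9].O=[S:1]=O`. As drawn, from left to right, this step is a cheletropic loss of sulfur dioxide from a 3-sulfolene to a diene. The reactant `C[C@H:8]1[CH:5]=[C:3](c2cccc(C#N)c2)[CH2:9][S:1]1(=O)=O` is a five-membered ring built from S1, C8, C5, C3 and C9. S1 is a sulfone sulfur: it carries two oxygens, each drawn with a double bond, and its two ring bonds run to C8 and C9. C8 is a stereocentre as drawn, and its four substituents are a methyl group, one hydrogen, C5 and S1. C9 is a methylene carbon between S1 and C3. The one double bond of the ring joins C5 and C3. C5 carries a single hydrogen, while C3 carries a phenyl ring with a cyano group in the meta position relative to the bond to C3. The two carbons bonded to sulfur, C8 and C9, therefore stand on either side of the ring double bond, attached to C5 and C3 respectively. In the open-chain diene `C/[CH:8]=[CH:5]/[C:3](c1cccc(C#N)c1)=[CH2:9]`, C8-C5 rises to a double bond, C3-C9 rises to a double bond, and C5-C3 drops to a single bond. C8 now bears the methyl group and one hydrogen, and that group is drawn trans to C3 across the new C8-C5 double bond. C9 is a terminal methylene carbon, and C3 keeps its aryl group. S1 departs with both of its oxygens as `O=S=O`, bonded to oxygen alone. On geometries from B3LYP-D3(BJ)/def2-SVP throughout: electronic energies in the gas phase, with barriers from the reactant at its lowest located minimum. Between B3LYP-D3(BJ)/def2-SVP and ωB97M-V/def2-TZVP this step's barrier moves by +13.0 kcal/mol: from 18.9 kcal/mol to 31.9 kcal/mol. Eight of ten of the 477 steps of its class computed alike show a move between +13.2 kcal/mol and +15.4 kcal/mol, with a median of +14.2 kcal/mol: this step lies under the lower end of that span. A next step of this class computed alike: its barrier at B3LYP-D3(BJ)/def2-SVP plus the class's median, give or take 1.2 kcal/mol, is what to expect at ωB97M-V/def2-TZVP: it held in eight of ten or more of these steps. Held against this step: the sum, 33.1 kcal/mol, lies 1.2 kcal/mol from the barrier at ωB97M-V/def2-TZVP, 31.9 kcal/mol: inside the allowance.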